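`[N-:7]=[N+:1]=[O:6].C/[CH:4]=[CH:8]\CC#N>>C[C@H:4]1[O:6][N:1]=[N:7][C@H:8]1CC#N`

`[N-:7]=[N+:1]=[O:6].C/[CH:4]=[CH:8]\C1OCCO1>>C[C@H:4]1[O:6][N:1]=[N:7][C@H:8]1C1OCCO1`

The two reactions drawn here belong to one class: read from left to right, each is a 1,3-dipolar cycloaddition of nitrous oxide to an alkene.

The one change between the two structures is the group on C8: a cyanomethyl group in the cyanomethyl member, a 1,3-dioxolan-2-yl group in the 1,3-dioxolan-2-yl member. The first is a methylene carrying a cyano group. The second is a five-membered ring of three carbons and two oxygens, attached through the carbon that lies between the two oxygens. In both members the group sits directly on a reacting atom. The partner is nitrous oxide in both, a three-atom chain running N7, N1, O6, drawn with a negative formal charge on N7 and a positive one on N1. Each alkene has its double bond between C4 and C8, with a methyl group on C4 and the changed group on C8, the two drawn cis. Two bonds form, the same in both members: O6-C4 and N7-C8. C4-C8 drops to a single bond, and O6-N1 drops to a single bond. No bond is drawn as breaking. The products are neutral five-membered rings running C4, O6, N1, N7, C8, with a double bond between the two nitrogens, the methyl group on C4 and the changed group on C8.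

The numbers compared are electronic energies in the gas phase; each structure is the one optimised at B3LYP-D3(BJ)/def2-SVP, whatever the level of its energy; the zero of both barriers is the separated molecules; at 1.0 kcal/mol or less a gap counts as too close to call.

For the cyanomethyl member the barrier at B3LYP-D3(BJ)/def2-SVP is 22.3 kcal/mol, for the 1,3-dioxolan-2-yl member it is 20.8 kcal/mol: the 1,3-dioxolan-2-yl member has the lower barrier, by 1.5 kcal/mol.

At ωB97M-V/def2-TZVP one finds a barrier of 27.7 kcal/mol for the cyanomethyl member and of 27.4 kcal/mol for the 1,3-dioxolan-2-yl member; the gap, 0.3 kcal/mol, is too close to call.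

Between B3LYP-D3(BJ)/def2-SVP and ωB97M-V/def2-TZVP the two barriers move by +5.4 kcal/mol (the cyanomethyl member) and +6.6 kcal/mol (the 1,3-dioxolan-2-yl member); with its sign, as the 1,3-dioxolan-2-yl member's barrier less the cyanomethyl member's, the gap reads -1.5 kcal/mol and then -0.3 kcal/mol: a move of 1.2 kcal/mol.

For the 214 pairs counted in this class, which 201 reactions make up, a single barrier moves by a median of 5.4 kcal/mol, the gap of a pair by a median of 0.4 kcal/mol, signs left aside; eight of ten gaps stay within 0.9 kcal/mol; where the gap is called at B3LYP-D3(BJ)/def2-SVP, in 120 pairs, the order holds at ωB97M-V/def2-TZVP in 100, turns in none and is too close to call in 20; this pair is one of those counted.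

Where a further pair of the class comes in, the gap at B3LYP-D3(BJ)/def2-SVP stands for the gap at ωB97M-V/def2-TZVP, give or take 0.9 kcal/mol in eight cases of ten; a single barrier is another matter: its median move, 5.4 kcal/mol, is at least twice the gap's, 0.4 kcal/mol; these numbers leave aside how near either level comes to the truth.

For this pair the gap's move is 1.2 kcal/mol: beyond the 0.9 kcal/mol that covers eight cases of ten; the order of the two is called at B3LYP-D3(BJ)/def2-SVP and too close to call at ωB97M-V/def2-TZVP.

How often such an estimate holds was counted on some computed cases of the class; for further cases it may hold less often.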